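What do these two molecules form when they meet, and how high is the barrier on the way?

Let us start from the drawing and go through it group by group: `C[CH:6]=[C:3]=O.FC(F)[CH:9]=[O:1]>>C[C@@H:6]1[C:3](=O)[O:1][C@H:9]1C(F)F`.

The step drawn here, read from left to right, is a [2+2] cycloaddition of a ketene with a carbonyl compound to a beta-lactone.

The ketene is the molecule on the left. Its reacting carbons are C6 and C3, joined by a double bond. C6 bears a methyl group and one hydrogen. C3 bears nothing beyond C6 and its own terminal oxygen, to which it is also doubly bound, so C3 has two double bonds as drawn. That terminal oxygen carries no label and has no part in the bond changes. The carbonyl compound on the right is an aldehyde. Its reacting atoms are C9 and O1, joined by a double bond. C9 bears one hydrogen and a difluoromethyl group; both fluorines stand on the carbon next to C9, and neither stands on a reacting atom. O1 bears nothing else.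

Now take the bonds one at a time. Two bonds form between the molecules. C6-C9 forms, joining the methyl-bearing carbon of the ketene to the aldehyde carbon. C3-O1 forms, joining the central carbon of the ketene to the aldehyde oxygen. Each molecule gives up a double bond in the same step: C6-C3 drops to a single bond, and C9-O1 drops to a single bond.

What is new in the product is a ring of four atoms, C6, C3, O1 and C9, with the terminal oxygen doubly bound to C3 outside it. C6, with its methyl group and hydrogen, is now a stereocentre, and so is C9, with its difluoromethyl group and hydrogen; each is drawn with a defined configuration.

Counted from the separated molecules; in this class two molecules meet at the saddle point; all at B3LYP-D3(BJ)/def2-SVP, geometries and harmonic frequencies too, as ideal gases at 298.15 K and 1 atm each. Added here are the changes in zero-point energy and thermal enthalpy and the entropy term, which is minus the temperature times the change in entropy. The barrier goes from 17.6 kcal/mol in electronic energy to 31.8 kcal/mol in free energy: by +14.2 kcal/mol. Two molecules become one unit at the saddle point, so free motion turns into vibration: the entropy term alone comes to +13.3 kcal/mol. In the 380 reactions counted for this class the median correction is +14.2 kcal/mol, four in five from +13.6 kcal/mol to +15.1 kcal/mol; here it lies inside that range. For a further reaction of the class: its electronic barrier plus 14.2 kcal/mol, margin 0.9 kcal/mol: enough in at least four of five counted reactions. Here: 17.6 kcal/mol plus 14.2 kcal/mol makes 31.8 kcal/mol, against 31.8 kcal/mol computed: 0.0 kcal/mol apart, inside the margin.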